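`C1CCC([C@@H:2]([CH:6]=[CH2:3])[S:9][C:7]#[N:8])C1>>C1CCC(/[CH:2]=[CH:6]/[CH2:3][N:8]=[C:7]=[S:9])C1`

`c1cc([C@H:2]([CH:6]=[CH2:3])[S:9][C:7]#[N:8])co1>>c1cc(/[CH:2]=[CH:6]/[CH2:3][N:8]=[C:7]=[S:9])co1`

The two reactions shown share their class: either one, taken from left to right as drawn, is a [3,3]-sigmatropic rearrangement of an allylic cyanate or thiocyanate to an isocyanate or isothiocyanate.

The single change between the two structures is the group on C2: a cyclopentyl ring in the cyclopentyl member, a 3-furyl ring in the 3-furyl member. On the left-hand side of each reaction stands an allylic thiocyanate: C2 carries that group, the sulfur S9 and a vinyl unit, with C6 double-bonded to the terminal carbon C3, and S9 is joined to C7, which is triple-bonded to N8. On the right-hand side stands an isothiocyanate: C3 is a methylene carbon bonded to the nitrogen N8, and the chain runs on through C7 to S9. Both members change the same bonds. N8-C3 is a new bond, and S9-C2 is lost. C6-C3 drops to a single bond, and C2-C6 rises to a double bond. C7-S9 rises to a double bond, and N8-C7 is a triple bond on the left and a double bond on the right. On the left-hand side C2 is the carbon that holds S9; on the right-hand side it is one end of the C2-C6 double bond. On each side the changed group sits directly on C2, an atom whose bonds change.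

Structures are not part of the comparison: reactants and products are those of B3LYP-D3(BJ)/def2-SVP, and so are the harmonic frequencies; either member's reaction energy is a difference between the reactant and the product, each at its lowest located minimum: right-hand side less left-hand side; which member has the lower, that is the more negative, reaction energy is said only for differences above 1.0 kcal/mol; what is compared throughout is the reaction energy at B3LYP-D3(BJ)/def2-SVP in the gas phase; the zero-point-corrected energy of a molecule is its electronic energy together with what its harmonic vibrations hold at absolute zero.

In electronic energy the reaction energy of the cyclopentyl member is -12.3 kcal/mol and that of the 3-furyl member -16.8 kcal/mol; the difference comes to 4.5 kcal/mol, and the lower value belongs to the 3-furyl member.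

Taken in the zero-point-corrected energy, the reaction energy is -11.3 kcal/mol in the cyclopentyl member's case and -15.6 kcal/mol in the 3-furyl member's: a difference of 4.3 kcal/mol, and the 3-furyl member lies lower.

The difference, the 3-furyl member's reaction energy less the cyclopentyl member's, is what a formal exchange would cost or give: the 3-furyl member's reaction forwards together with the cyclopentyl member's backwards.

From electronic energy to the zero-point-corrected energy, +1.0 kcal/mol is the shift of the cyclopentyl member's reaction energy and +1.2 kcal/mol that of the 3-furyl member's: the difference goes from -4.5 kcal/mol to -4.3 kcal/mol, a change of 0.2 kcal/mol.

Within the class (205 counted pairs from 147 reactions), the median shift of a reaction energy is 0.4 kcal/mol in size, the median change of a difference 0.2 kcal/mol; eight in ten differences change by 0.4 kcal/mol or less; a lower member can be named in electronic energy in 151 pairs: in the zero-point-corrected energy the same member is lower in 148, the other in none, and the call is too close in 3; that count includes this pair.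

If the pair is a new one of this class, the difference in electronic energy serves as the estimate in the zero-point-corrected energy, to within 0.4 kcal/mol eight times out of ten; the lower member stays the lower in 148 of 151 pairs that can be ranked; the 0.2 kcal/mol of a difference compares with 0.4 kcal/mol for a reaction energy on its own: at least double; the counts compare one setting with the other and give no verdict on the harmonic treatment.

The rule, applied to this pair, misses by 0.2 kcal/mol, within the 0.4 kcal/mol allowed; and the 3-furyl member keeps the lower reaction energy from electronic energy to the zero-point-corrected energy.

How often such an estimate holds was counted on some computed cases of the class; for further cases it may hold less often.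

On the same geometries the more reliable ωB97M-V/def2-TZVP gives electronic reaction energies of -4.4 kcal/mol for the cyclopentyl member and -7.7 kcal/mol for the 3-furyl member.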